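Which bonds have to be made and broken in `CC(=O)[N-:4]/[N+:7](C)=[N:9]/C.CC(=O)O[CH:6]=[CH2:2]>>CC(=O)O[C@H:6]1[N:4](C(C)=O)[N:7](C)[N:9](C)[CH2:2]1`?

The step drawn here, read from left to right, is a 1,3-dipolar cycloaddition of an azimine to an alkene.

Two bonds form, N9-C2 and N4-C6: each links one end of the azimine to one carbon of the alkene. No bond breaks outright. C2-C6, double in the alkene, drops to a single bond, and N9-N7, double in the azimine, drops to a single bond.

What are the two molecules on the left? The azimine is an open chain of three nitrogens, N4, N7 and N9, with a formal positive charge on the middle atom N7 and a formal negative charge on N4. The alkene is vinyl acetate: C6 is its oxygen-bearing carbon and C2 its methylene end.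

What stands at the reacting atoms? N4 carries an acetyl group, and N9 carries a methyl group. N7 carries a methyl group as well. C6 carries the acetoxy group, and C2 has two hydrogens.

What stands on the right? One molecule, a triazolidine: a saturated ring of five atoms, three nitrogens and two carbons, in the order C6, N4, N7, N9, C2. Each atom of this ring carries no formal charge. C6 is a stereocentre, drawn with one configuration.

In this class two molecules become one; each reaction energy is the difference between the separate, relaxed molecules of the two sides: what the product side has, less what the reactant side has; the level is B3LYP-D3(BJ)/def2-SVP in the gas phase, for geometries and harmonic frequencies too. This step's reaction energy is -51.5 kcal/mol in electronic energy and -46.8 kcal/mol with zero-point energy: a correction of +4.7 kcal/mol. Every vibration keeps some energy even at absolute zero, its zero-point energy; one molecule made from two has more vibrations than the two had together. Leaving the class aside and counting all 22,029 computed steps in which two molecules become one, none larger than 28 non-hydrogen atoms, the corrections have their median at +4.5 kcal/mol; +3.4 kcal/mol to +5.6 kcal/mol holds four in five; so a step of no known class is estimated by its electronic reaction energy plus 4.5 kcal/mol, with 1.1 kcal/mol as the margin. That margin comes from the classes counted, most of them cycloadditions, and holds less often outside them. For the 232 steps counted in this class alone the correction has a median of +4.6 kcal/mol and spans +4.2 kcal/mol to +5.1 kcal/mol in four cases of five; this step's own correction lies inside that range. For a further step of the class: add 4.6 kcal/mol to its electronic reaction energy to obtain the one with zero-point energy; margin 0.5 kcal/mol, that range's farthest reach from its median; it is the correction's spread that the margin measures: how accurate the reaction energy is at this level is another matter. Here the rule by the count of molecules yields -47.0 kcal/mol and the calculation -46.8 kcal/mol: a gap of 0.2 kcal/mol, inside that rule's margin of 1.1 kcal/mol. Worked with the class's median, -51.5 kcal/mol plus 4.6 kcal/mol comes to -46.9 kcal/mol, 0.1 kcal/mol from the computed -46.8 kcal/mol, inside the class's margin of 0.5 kcal/mol; on this step the class's rule is the closer of the two.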